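The question: what are the barrier and the transition state of the step `Fc1ccc([C:8]#[N+:9][O-:2])cc1.C[C:5]#[C:6]C(F)(F)F>>C[c:5]1[o:2][n:9][c:8](-c2ccc(F)cc2)[c:6]1C(F)(F)F`?

The forecaster could see the structures, the bonds that change, the level and the medium; it could see no number from the calculation. The step drawn here, read from left to right, is a 1,3-dipolar cycloaddition of a nitrile oxide to an alkyne. Partner A is `[O-:2][N+:9]#[C:8]c1ccc(F)cc1`, which bears O2, C8 and N9, and partner B is `C[C:5]#[C:6]C(F)(F)F`, which bears C5 and C6.

The drawing gives the following connections. In partner A, C8 carries the fluorophenyl ring and is joined by a triple bond to N9, and N9 carries O2. N9 bears a formal positive charge and O2 a formal negative charge. In partner B, a triple bond joins C5 and C6. C5 carries the methyl group and C6 carries the trifluoromethyl group. C8-C6 forms and O2-C5 forms, so a ring of five atoms closes, made of O2, N9, C8, C6 and C5. The product carries no formal charges. Its methyl group stays on C5, its trifluoromethyl group stays on C6, and its fluorophenyl ring stays on C8.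

The forecaster reasoned from the substituents. It reasoned that the trifluoromethyl group would withdraw electron density from the alkyne. It concluded that C6 should be the electrophilic end of the triple bond, probably wrongly, as a trifluoromethyl group usually makes the far carbon, here C5, the electrophilic one. The methyl group on C5 was expected to be mildly donating. The forecaster mistakenly judged that C8 should be the more nucleophilic end of the dipole and O2 the weaker nucleophile; in a nitrile oxide the nucleophilic end is the oxygen. On these premises it expected O2 to form its bond reluctantly on C5, which it took for the less activated carbon. The C8-C6 distance at the transition state was therefore expected to be noticeably shorter than the O2-C5 distance. The forecaster expected the activation by the trifluoromethyl group to outweigh a slight retarding effect of the fluorophenyl ring. It thought the step would be strongly exothermic. It reasoned that this release of energy should pull the transition state toward the reactants. The forecaster concluded that the transition state would be early. It guessed one value for the barrier and one value for each of the two forming distances.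

The geometry of the saddle point comes next. The optimised structure has a C8-C6 distance of 2.27 Å at the transition state. The forecast of 2.15 Å for C8-C6 is 0.12 Å shorter than the calculated value and counts as a hit. In the same structure the other new bond shows an O2-C5 distance of 2.26 Å. The forecast of 2.45 Å for O2-C5 is 0.19 Å longer than the calculated value. The guess that C8-C6 would be noticeably shorter than O2-C5 does not hold: the two distances are almost equal. For scale, the ring of the product has a C8-C6 distance of 1.44 Å at the product end of the path and an O2-C5 distance of 1.34 Å.

How far have the bonds come at this point? Bond orders are Wiberg bond orders in the IAO basis, at B3LYP-D3(BJ)/def2-SVP. The two new bonds show a C8-C6 bond order of 0.23 at the transition state and an O2-C5 bond order of 0.21. The bonds already present in the partners stand at an N9-O2 bond order of 1.40, a C8-N9 bond order of 2.11 and a C6-C5 bond order of 2.50. C8-C6 has covered 20% of the way to its product bond order. O2-C5 has covered 18% of the way to its product bond order. At the transition state, C8-C6 and O2-C5 are about equally far along. The two forming bonds have made 19% of their change in bond order on average at the transition state. The blind forecast that the transition state would be early holds: this is an early transition state. Along the path the bonds change in one stage.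

The frontier orbitals of the two partners can be compared directly: the gap from the HOMO of partner A to the LUMO of partner B at B3LYP-D3(BJ)/def2-SVP, 6.6 eV, and the gap from the HOMO of partner B to the LUMO of partner A at B3LYP-D3(BJ)/def2-SVP, 6.6 eV, are about the same.

The energies remain. Barriers are counted from the separated molecules; unless something else is named they are given in electronic energy, in the gas phase, at ωB97M-V/def2-TZVP//B3LYP-D3(BJ)/def2-SVP. The price of reaching the saddle point can be split by partner: the electronic distortion energy of partner B at B3LYP-D3(BJ)/def2-SVP in the gas phase, 8.5 kcal/mol, is smaller than that of partner A, 16.5 kcal/mol. Set against this distortion, the calculation has an electronic interaction energy of -17.5 kcal/mol between the two distorted partners at the transition state at B3LYP-D3(BJ)/def2-SVP in the gas phase. The overall step comes out with a reaction energy of -87.7 kcal/mol in electronic energy between the separate, relaxed molecules of the two sides at ωB97M-V/def2-TZVP//B3LYP-D3(BJ)/def2-SVP in the gas phase.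

Last comes the height of the barrier itself. On the geometries optimised at B3LYP-D3(BJ)/def2-SVP, the saddle point's and those of the minima on both sides, the barrier in electronic energy above the separated molecules in the gas phase comes to 7.6 kcal/mol at B3LYP-D3(BJ)/def2-SVP, 13.6 kcal/mol at B3LYP/6-31G(d), 11.1 kcal/mol at ωB97X-D/def2-SVP, 14.8 kcal/mol at ωB97X-D/def2-TZVP and 11.3 kcal/mol at ωB97M-V/def2-TZVP. The blind forecast of 12.0 kcal/mol for the barrier in electronic energy above the separated molecules at ωB97M-V/def2-TZVP//B3LYP-D3(BJ)/def2-SVP in the gas phase lies 0.7 kcal/mol over the calculated value and counts as a hit.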